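What can be read off the drawing before any number is asked for? The reactant `NC(=O)/C=[N:8]\C=[CH2:2]` is a chain. At one end stands a primary amide, whose carbonyl carbon is joined to an imine carbon. That carbon is doubly bonded to N8. On its other side N8 carries a vinyl group, and C2 is the terminal carbon of that vinyl group, with H2 on it. One carbon lies between C2 and N8. In the product `[H]/[C-:2]=C/[NH+:8]=C\C(N)=O` the hydrogen sits on nitrogen, N8 bears a formal positive charge and C2 a formal negative one. Two bonds are at stake: C2-H2 breaks and N8-H2 forms. The reacting atoms form a ring of four atoms at the transition state.

What would one expect from this alone? The forecaster reasoned that a hydrogen shift through so small a ring should be costly. It reasoned further that the vinylic bond to hydrogen should be hard to loosen and that the nitrogen would be a mediocre acceptor, so the barrier was expected to be high. The forecaster argued that a product with separated charges should put the transition state late on the path. The forecaster thought that the hydrogen would have to leave carbon before nitrogen could take it, so that C2-H2 should change before N8-H2. The forecaster pictured no other bonding arrangement at which the molecule could pause, so the path was expected to run in one stage.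

A sceptic needs conventions before numbers. For the energies, energies are given in electronic energy at B3LYP-D3(BJ)/def2-SVP in the gas phase, unless something else is named, and a barrier is counted from the minimum at the reactant end of the path. For the bonds, the charges are IAO charges and the bond orders are of Wiberg's kind, in the IAO basis.

Where do the three atoms stand near the start of the stretch, and what has been paid by then? In the calculation, 7% into the stretch of the path in which the bonds change, the electronic energy at B3LYP-D3(BJ)/def2-SVP in the gas phase stands at 25.4 kcal/mol above the minimum at the reactant end of the path; N8-H2 is 1.78 Å long (bond order 0.05), C2-H2 is 1.12 Å long (0.88).

How is the hydrogen shared near the far end of the stretch? There, 98% into that stretch the energy stands at 60.4 kcal/mol; N8-H2 is 1.06 Å long (bond order 0.76), C2-H2 is 1.98 Å long (0.10).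

Between these two points lies the top, and its place has to be known. The computed path answers that the transition state lies at 63% of the stretch of the path in which the bonds change. On the position, the blind forecast that the transition state would be late holds: judged by how far the bond changes have come, the transition state is late.

Which of the two bonds moves first, if either? Two markers are needed, one for each bond. For the bond to carbon, C2-H2 reaches half of its change at 51% of the stretch of the path in which the bonds change. For the bond to nitrogen, N8-H2 reaches half of its change at 53% of that stretch. As to the sequence, the blind forecast that C2-H2 would change before N8-H2 along the path does not hold: along the path C2-H2 and N8-H2 change together.

Does the path pause anywhere on the way? The forecast that the path would run in one stage holds: the path runs in one stage.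

How high is the top? The path's own level yields a barrier in electronic energy above the minimum at the reactant end of the path at B3LYP-D3(BJ)/def2-SVP in the gas phase that comes to 65.7 kcal/mol. A second level on the same geometries returns a barrier in electronic energy above the minimum at the reactant end of the path at ωB97M-V/def2-TZVP//B3LYP-D3(BJ)/def2-SVP in the gas phase that comes to 68.7 kcal/mol. Regarding the height, the blind forecast of 50.0 kcal/mol for the barrier in electronic energy above the minimum at the reactant end of the path at B3LYP-D3(BJ)/def2-SVP in the gas phase came out 15.7 kcal/mol too low.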